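Start with the groups around the reacting atoms in `CC(=O)/[CH:3]=[N+:9](/C)[CH2-:7].CC(=O)O[CH:8]=[CH2:5]>>CC(=O)O[C@@H:8]1[C@H:3](C(C)=O)[N:9](C)[CH2:7][CH2:5]1`. C3 carries an acetyl group and is double-bonded to N9. N9 bears a methyl group and a formal positive charge. C7 is a methylene end with a formal negative charge. In the other partner, C8 carries an acetoxy group and C5 is the bare methylene end of the double bond.

What must change? The drawing asks for two new bonds: C3-C8 forms and C7-C5 forms. C8-C5 drops to a single bond, and so does C3-N9. The product is a five-membered ring holding one nitrogen, with the acetyl and acetoxy groups on neighbouring ring carbons. As drawn, from left to right, this step is a 1,3-dipolar cycloaddition of an azomethine ylide to an alkene.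

What should the step release? The forecaster reasoned that the charge-separated ylide was a high-energy species. Trading its pi system and the alkene pi bond for two carbon-carbon sigma bonds should release a great deal of energy. The forecaster expected the acetyl group on C3 to trim that release by stabilising the ylide.

How hard should the climb be? The forecaster reasoned that the acetyl group made the ylide less reactive than a bare one. The alkene was thought to be essentially unactivated. The forecaster reasoned that asynchronous bonding would keep the barrier in check.

How high is the saddle point, then? Unless something else is named, an energy here is an electronic energy at ωB97M-V/def2-TZVP on geometries from B3LYP-D3(BJ)/def2-SVP in the gas phase and a barrier is counted from the separated molecules. This step's numbers are for its exo transition state. The calculation places it at a 10.9 kcal/mol barrier at ωB97M-V/def2-TZVP//B3LYP-D3(BJ)/def2-SVP in the gas phase, in electronic energy, above the separated molecules. The blind forecast of 13.0 kcal/mol for the barrier in electronic energy above the separated molecules at ωB97M-V/def2-TZVP//B3LYP-D3(BJ)/def2-SVP in the gas phase turned out 2.1 kcal/mol too high.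

What happens when the level changes? With the saddle point and the minima on both sides kept as optimised at B3LYP-D3(BJ)/def2-SVP, the barrier in electronic energy above the separated molecules in the gas phase comes to 5.9 kcal/mol at B3LYP-D3(BJ)/def2-SVP, 10.6 kcal/mol at B3LYP-D3(BJ)/def2-TZVP, 10.8 kcal/mol at ωB97X-D/6-311+G(d,p), 8.7 kcal/mol at ωB97X-D/def2-SVP and 10.9 kcal/mol at ωB97M-V/def2-TZVP. Going from B3LYP-D3(BJ)/def2-SVP to B3LYP-D3(BJ)/def2-TZVP//B3LYP-D3(BJ)/def2-SVP, in electronic energy in the gas phase, raises the barrier, counted from the separated molecules, by 4.7 kcal/mol. In the same way, going from B3LYP-D3(BJ)/def2-SVP to ωB97X-D/def2-SVP//B3LYP-D3(BJ)/def2-SVP, in electronic energy in the gas phase, raises the barrier, counted from the separated molecules, by 2.8 kcal/mol. Likewise, going from B3LYP-D3(BJ)/def2-SVP to ωB97X-D/6-311+G(d,p)//B3LYP-D3(BJ)/def2-SVP, in electronic energy in the gas phase, raises the barrier, counted from the separated molecules, by 4.9 kcal/mol.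

And what does a surrounding medium do? The barrier, counted from the separated molecules, rises by 2.9 kcal/mol on the way from the gas phase into a conductor-like polarizable continuum model of acetonitrile, at B3LYP-D3(BJ)/def2-SVP, in electronic energy. With a second model of the same solvent, the barrier, counted from the separated molecules, rises by 2.4 kcal/mol on the way from the gas phase into the SMD (solvation model based on density) continuum model of acetonitrile, at B3LYP-D3(BJ)/def2-SVP, in electronic energy. In a second solvent, the barrier, counted from the separated molecules, rises by 1.6 kcal/mol on the way from the gas phase into a conductor-like polarizable continuum model of toluene, at B3LYP-D3(BJ)/def2-SVP, in electronic energy. With the other model of that solvent, the barrier, counted from the separated molecules, rises by 1.6 kcal/mol on the way from the gas phase into the SMD (solvation model based on density) continuum model of toluene, at B3LYP-D3(BJ)/def2-SVP, in electronic energy.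

Where does the step lead? The path closes with a reaction energy of -56.5 kcal/mol at ωB97M-V/def2-TZVP//B3LYP-D3(BJ)/def2-SVP in the gas phase, in electronic energy, between the minima at the two ends of the path. The geometry's own level gives a reaction energy of -47.4 kcal/mol at B3LYP-D3(BJ)/def2-SVP in the gas phase, in electronic energy, between the minima at the two ends of the path. The calculation also reports a reaction energy of -57.6 kcal/mol at ωB97M-V/def2-TZVP//B3LYP-D3(BJ)/def2-SVP in the gas phase, in electronic energy, between the separate, relaxed molecules of the two sides. The blind forecast of -42.0 kcal/mol for the reaction energy in electronic energy between the separate, relaxed molecules of the two sides at ωB97M-V/def2-TZVP//B3LYP-D3(BJ)/def2-SVP in the gas phase turned out 15.6 kcal/mol too high.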